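At the reactant end of the path every bond still stands as drawn on the left of the reaction `C[Si](C)(C)O[C:8]1=[CH:2][CH:5]=[CH:3]C[CH2:4]1>>C[Si](C)(C)O[C:8]1=[CH:4]C[CH2:3][CH:5]=[CH:2]1`. The molecule on that side, `C[Si](C)(C)OC1=CC=CCC1`, is a six-membered carbon ring with two double bonds separated by one single bond, and the ring holds two adjacent methylene groups. The molecule on the other side, `C[Si](C)(C)OC1=CCCC=C1`, again has a six-membered carbon ring with two double bonds separated by one single bond and two adjacent methylene groups, but these units occupy different ring positions relative to the trimethylsilyloxy group. As drawn, from left to right, this step is a [1,5]-sigmatropic hydrogen shift.

Reading the labels round the ring of the reactant gives C8, C2, C5, C3, an unlabelled methylene carbon and C4, and C4 closes the ring back to C8. C8-C2 and C5-C3 are the double bonds, and C2-C5 is the single bond between them. C4 is a methylene carbon carrying H4 and one other hydrogen, while C3 is an alkene carbon with one hydrogen. H4 moves from C4 to C3: the H4-C4 bond breaks and the H4-C3 bond forms. These are the only two bonds that form or break, and the carbon skeleton of the ring stays connected as it was. The other changes are changes of order along the chain C4, C8, C2, C5, C3. C4-C8 rises to a double bond. C8-C2 drops to a single bond. C2-C5 rises to a double bond. C5-C3 drops to a single bond. C4 thus becomes an alkene carbon with one hydrogen, and C3 becomes a methylene carbon carrying the former H4 and one other hydrogen.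

The one substituent on the ring is the trimethylsilyloxy group on C8: its oxygen is bonded directly to C8, and its silicon carries three methyl groups. In the reactant C8 stands at an end of the run of four alkene carbons C8, C2, C5, C3; in the product the run is C4, C8, C2, C5, and C8 stands inside it. C2 and C5 each carry one hydrogen on both sides of the reaction. The unlabelled methylene carbon is bonded to both C3 and C4, so it stands next to both carbons between which H4 moves, and no bond at it changes.

A bond's progress is the share made of its change in Wiberg bond order from end to end of the path; the energies, electronic, in the gas phase, at B3LYP-D3(BJ)/def2-SVP, count from the minimum at the reactant end of the path. The step has a barrier of 45.0 kcal/mol and a reaction energy of +2.8 kcal/mol. The saddle point has H4-C3 at 1.51 Å (bond order 0.44) and H4-C4 at 1.53 Å (bond order 0.43). On the mean the two forming and breaking bonds have come 51% of their way at the saddle point; the 508 steps of its class computed alike show a median of 49%, eight of ten between 47% and 51%: this step lies at the upper edge of that span, within a point of its end. Up to a reaction energy of -3.4 kcal/mol, their median, these steps make up the half with the lower reaction energies, with saddle points at a median of 49%; the other half at 50%: within a point of each other: in this class the two halves do not part; this step is of the half with the higher reaction energies. Taken class by class, 87 classes computed alike: the classes' saddle points lie at a median of 27% in the third with the most downhill median reaction energies (-107.9 kcal/mol to -31.5 kcal/mol), 39% in the middle third, 51% in the third at the uphill end (-9.5 kcal/mol to +39.7 kcal/mol); this step's class, at -3.4 kcal/mol, belongs to the last third; for related steps textbooks know this direction, the more downhill the earlier the saddle point, as the Hammond postulate. In this step's class the bonds have come within 2 points of the class's median in eight of ten or more of the steps: so much to allow for on a next step of the class.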